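What stands on the reacting atoms of `c1c[cH:5][n:3][n:2][cH:1]1.CC(C)(C1CC1)[C:4]#[CH:9]>>CC(C)(C1CC1)[c:4]1[cH:5]cc[cH:1][cH:9]1.[N:2]#[N:3]`? C1 and C5 each carry one hydrogen, and each sits next to a ring nitrogen: C1 beside N2, C5 beside N3, with N2 and N3 bonded to each other. On the alkyne, C9 carries one hydrogen, while C4 carries a quaternary carbon that bears two methyl groups and a cyclopropyl group. The drawing demands that C1-C9 and C5-C4 form as new bonds and that C1-N2 and N3-C5 break.

The step drawn here, read from left to right, is a Diels-Alder reaction of a triazine or pyridazine with an alkyne in which dinitrogen leaves in the same kinetic step.

From the saddle point the path followed at this level leads down to the aromatic ring and dinitrogen and passes the bicyclic adduct's geometry without stopping at a minimum.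

What has to be settled before anyone quotes a height for this saddle point? Which energy is meant, and counted from where? One convention comes in here: unless something else is named, barriers are counted from the separated molecules and given in electronic energy, in the gas phase, at ωB97M-V/def2-TZVP//B3LYP-D3(BJ)/def2-SVP. On that footing the calculation gives a barrier that comes to 31.2 kcal/mol above the separated molecules, in electronic energy at ωB97M-V/def2-TZVP//B3LYP-D3(BJ)/def2-SVP in the gas phase.

Is that bare electronic number the whole answer? Zero-point energy is the vibrational energy that a molecule keeps even at absolute zero. Going from electronic energy to electronic energy with zero-point energy at B3LYP-D3(BJ)/def2-SVP in the gas phase moves the barrier, counted from the separated molecules, by 0.8 kcal/mol: the two values count as about the same. With that term the saddle point stands at a barrier that comes to 32.0 kcal/mol above the separated molecules, in electronic energy with zero-point energy at ωB97M-V/def2-TZVP//B3LYP-D3(BJ)/def2-SVP in the gas phase.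

Enthalpy is the next term to test. Going from electronic energy to enthalpy at B3LYP-D3(BJ)/def2-SVP in the gas phase moves the barrier, counted from the separated molecules, by 0.3 kcal/mol: the two values count as about the same. Its own value is a barrier that comes to 31.5 kcal/mol above the separated molecules, in enthalpy at ωB97M-V/def2-TZVP//B3LYP-D3(BJ)/def2-SVP in the gas phase.

And free energy? Going from electronic energy to free energy (harmonic, 1 atm) at B3LYP-D3(BJ)/def2-SVP in the gas phase raises the barrier, counted from the separated molecules, by 13.7 kcal/mol. The value itself is a barrier that comes to 44.9 kcal/mol above the separated molecules, in free energy (harmonic, 1 atm) at ωB97M-V/def2-TZVP//B3LYP-D3(BJ)/def2-SVP in the gas phase. Does the treatment of the low modes matter? The answer to that is a barrier that comes to 45.4 kcal/mol above the separated molecules, in free energy (low modes after Grimme, 1 atm) at ωB97M-V/def2-TZVP//B3LYP-D3(BJ)/def2-SVP in the gas phase.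

Which standard state is meant? The other one on offer brings a barrier that comes to 43.0 kcal/mol above the separated molecules, in free energy (harmonic, 1 M) at ωB97M-V/def2-TZVP//B3LYP-D3(BJ)/def2-SVP in the gas phase. With the low modes treated as before, the figure is a barrier that comes to 43.5 kcal/mol above the separated molecules, in free energy (low modes after Grimme, 1 M) at ωB97M-V/def2-TZVP//B3LYP-D3(BJ)/def2-SVP in the gas phase.

So far every count has started from the separated molecules. The two partners also form a complex, though, and that complex is a zero of its own. How high is the saddle point from there? The calculation arrives at a barrier that comes to 35.6 kcal/mol above the complex of the two partners, in electronic energy at ωB97M-V/def2-TZVP//B3LYP-D3(BJ)/def2-SVP in the gas phase. In free energy the figure is a barrier that comes to 38.6 kcal/mol above the complex of the two partners, in free energy (harmonic, 1 M) at ωB97M-V/def2-TZVP//B3LYP-D3(BJ)/def2-SVP in the gas phase.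

How far apart do the two zeros lie? Counted from the complex of the two partners the barrier in electronic energy at B3LYP-D3(BJ)/def2-SVP in the gas phase is 6.8 kcal/mol higher than counted from the separated molecules. One caution: in a basis of this size each partner borrows the other's basis functions once the two are close, which lowers the complex and the transition state by a few kcal/mol against the separated molecules (basis-set superposition).

Where does the step lead? The path shows a reaction energy that comes to -95.7 kcal/mol between the minima at the two ends of the path, in electronic energy at ωB97M-V/def2-TZVP//B3LYP-D3(BJ)/def2-SVP in the gas phase. The step also has a reaction energy that comes to -92.1 kcal/mol between the minima at the two ends of the path, in electronic energy at B3LYP-D3(BJ)/def2-SVP in the gas phase.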